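You have one reaction in front of you, and you start with the groups that sit on its reacting atoms: `C=[C:3]([O:9]N)[CH:8](N)[O:1]C>>C=[C:3]([O:1]C)[CH:8](N)[O:9]N`. The steps classed with this one are steps that start from one molecule, taken from two public data sets and computed anew; they share one pattern of bonds with it: two carbon-oxygen bonds form and two carbon-oxygen bonds break. The sorting looks at the changing bonds and at which of them share an atom, at nothing beyond in the molecule; the members hold up to 9 non-hydrogen atoms. What do you see on the reactant? It is a single open-chain molecule, and its reacting carbons, C3 and C8, are neighbours joined by a single bond. C3 carries a double bond to a methylene end, and it holds O9, whose other partner is an amino nitrogen, so C3 bears an aminooxy group. C8 carries one hydrogen and an amino group, and it holds O1, whose other partner is a methyl carbon, so C8 bears a methoxy group. Which bonds change, then? C3-O9 breaks and C8-O1 breaks. C8-O9 forms and C3-O1 forms. What do the reacting atoms make at the saddle point? There C3, O9, C8 and O1 form a ring of four atoms. And what is new in the product? C3 now bears the methoxy group through the new C3-O1 bond, and C8 bears the aminooxy group through the new C8-O9 bond. Measured from the minimum at the reactant end of the path, the two barriers share one level, B3LYP-D3(BJ)/def2-SVP in the gas phase, which also gave geometries and harmonic frequencies; in this class one molecule passes through the saddle point. At absolute zero the vibrations still hold energy, the zero-point energy; its change up to the saddle point corrects the electronic barrier. This step has an electronic barrier of 83.0 kcal/mol; with zero-point energy it stands at 79.1 kcal/mol: a correction of -3.9 kcal/mol. 127 steps counted for the class: a median correction of -3.4 kcal/mol, four in five between -4.2 kcal/mol and -2.8 kcal/mol; this step's correction lies inside that range. To estimate a further step of this class, take 3.4 kcal/mol off its electronic barrier and expect to be within 0.8 kcal/mol, as for at least four in five counted steps. The rule's answer for this step is 79.6 kcal/mol, the calculated barrier 79.1 kcal/mol; they part by 0.5 kcal/mol: inside the margin. With the geometries unchanged, a better level, ωB97M-V/def2-TZVP, gives this step an electronic barrier of 90.8 kcal/mol.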